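`CC[C:2]1([OH:3])[NH:4][C:1]1(C)N`

The bonds change within a ring of four atoms at the saddle point: C1, N4, C2 and O3. What does this ring do to the molecule?

The reactant is `CCC1(O)NC1(C)N`, with labels `CC[C:2]1([OH:3])[NH:4][C:1]1(C)N`. As drawn, C1, C2 and N4 make up a three-membered ring. C2 carries an ethyl group and the hydroxyl oxygen O3. C1 carries a methyl group and an amino group.

The product is `[H]/N=C(/CC)C(C)(N)O`, with labels `[H]/[N:4]=[C:2](/CC)[C:1](C)(N)[OH:3]`. Here the hydroxyl group stands on C1, and N4 is held by C2 alone. Which bonds have to change for that? C1-O3 forms, C1-N4 breaks and C2-O3 breaks. C2-N4 rises to a double bond. The hydroxyl group moves from one carbon to its neighbour while the small ring of the reactant opens, and O3 keeps its hydrogen on both sides.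

Where do the geometries come from? The saddle point and the minima on both sides of it were optimised at B3LYP-D3(BJ)/def2-SVP in the gas phase. Each other level enters as a single point on those geometries.

How high is the climb, and how does the number move when the level changes? A convention is needed before any energy is named: what follows is electronic energy at B3LYP-D3(BJ)/def2-SVP in the gas phase wherever nothing else is named, with each barrier counted from the minimum at the reactant end of the path.

What does the dispersion term do by itself? The calculation finds that at B3LYP-D3(BJ)/def2-SVP, in electronic energy, the D3(BJ) dispersion term moves the barrier, counted from the minimum at the reactant end of the path, by 0.8 kcal/mol, which counts as about the same.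

What happens on going to the next level by name? In the computed energies, set against B3LYP-D3(BJ)/def2-SVP, M06-2X/def2-TZVP//B3LYP-D3(BJ)/def2-SVP raises the barrier, counted from the minimum at the reactant end of the path, by 5.2 kcal/mol, both in electronic energy in the gas phase.

And the remaining level? Here, set against B3LYP-D3(BJ)/def2-SVP, ωB97M-V/def2-TZVP//B3LYP-D3(BJ)/def2-SVP raises the barrier, counted from the minimum at the reactant end of the path, by 1.4 kcal/mol, both in electronic energy in the gas phase.

Which barriers stand behind these shifts? At the geometry's own level the step has a barrier of 39.8 kcal/mol in electronic energy above the minimum at the reactant end of the path at B3LYP-D3(BJ)/def2-SVP in the gas phase. With the dispersion term left out, the same step has a barrier of 40.6 kcal/mol in electronic energy above the minimum at the reactant end of the path at B3LYP/def2-SVP//B3LYP-D3(BJ)/def2-SVP in the gas phase. The third level gives a barrier of 45.0 kcal/mol in electronic energy above the minimum at the reactant end of the path at M06-2X/def2-TZVP//B3LYP-D3(BJ)/def2-SVP in the gas phase. The fourth level assigns the step a barrier of 41.3 kcal/mol in electronic energy above the minimum at the reactant end of the path at ωB97M-V/def2-TZVP//B3LYP-D3(BJ)/def2-SVP in the gas phase.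

What of the energy between the two ends of the path? The geometry's own level yields a reaction energy in electronic energy between the minima at the two ends of the path at B3LYP-D3(BJ)/def2-SVP in the gas phase that comes to -13.3 kcal/mol. Next comes a reaction energy in electronic energy between the minima at the two ends of the path at B3LYP/def2-SVP//B3LYP-D3(BJ)/def2-SVP in the gas phase that comes to -12.5 kcal/mol. The third level has a reaction energy in electronic energy between the minima at the two ends of the path at M06-2X/def2-TZVP//B3LYP-D3(BJ)/def2-SVP in the gas phase that comes to -11.9 kcal/mol. The series closes with a reaction energy in electronic energy between the minima at the two ends of the path at ωB97M-V/def2-TZVP//B3LYP-D3(BJ)/def2-SVP in the gas phase that comes to -13.5 kcal/mol.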